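You have the whole step in front of you, so begin with what sits on and next to the reacting atoms: `C[c:8]1[cH:6][cH:5]c(=O)o[cH:7]1.FC(F)[C:3]#[CH:2]>>C[C:8]1=[CH:6][C@@H:5]2C(=O)O[C@H:7]1[C:3](C(F)F)=[CH:2]2`. As drawn, from left to right, this step is a Diels-Alder reaction of a 2-pyrone with an alkyne. What does the ring carry? Take the pyrone, `C[c:8]1[cH:6][cH:5]c(=O)o[cH:7]1`. C8 bears the methyl group, while C5, C6 and C7 each bear one hydrogen. C5 stands next to the carbonyl carbon, and C7 stands next to the ring oxygen. The ring has six atoms as drawn: C5, C6, C8, C7, the ring oxygen and the carbonyl carbon. And the partner? In the alkyne, `FC(F)[C:3]#[CH:2]`, C2 is the end that bears a hydrogen, and C3 is the end that bears the difluoromethyl group.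

Which atoms meet? You can read that from the labels. C5-C2 forms between the carbon next to the carbonyl group and the hydrogen-bearing end of the alkyne. C7-C3 forms between the carbon next to the ring oxygen and the end that bears the difluoromethyl group. What happens to the bonds between those atoms? C5-C6 drops to a single bond, and C8-C7 drops to a single bond. C6-C8 rises to a double bond. The triple bond C2-C3 becomes a double bond.

What is new in the product, `C[C:8]1=[CH:6][C@H:5]2[CH:2]=[C:3](C(F)F)[C@@H:7]1OC2=O`? A six-membered carbon ring now runs through C5, C6, C8, C7, C3 and C2. The carbonyl carbon and the ring oxygen form a two-atom bridge between C5 and C7, and each of these two atoms now bears its hydrogen at a bridgehead.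

Electronic energies in the gas phase, barriers from the separated molecules; both levels on geometries from B3LYP-D3(BJ)/def2-SVP. 14.3 kcal/mol at B3LYP-D3(BJ)/def2-SVP, 18.6 kcal/mol at B3LYP-D3(BJ)/def2-TZVP: this step's barrier moves by +4.3 kcal/mol between the two. Among the 163 steps of its class computed alike the median move is +3.7 kcal/mol; between +2.9 kcal/mol and +4.6 kcal/mol lie eight of ten: this step lies inside that span. In eight of ten or more of these steps the class's median, added to the barrier at B3LYP-D3(BJ)/def2-SVP, gave the barrier at B3LYP-D3(BJ)/def2-TZVP to within 0.9 kcal/mol: on a next step of the class computed alike allow for that much. This step's own sum, 18.0 kcal/mol, misses its barrier at B3LYP-D3(BJ)/def2-TZVP by 0.6 kcal/mol: within the allowance; without the median added the miss is 4.3 kcal/mol; this step is one of the 163 steps counted.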